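You asked what happens at the nickel in this step, and we can read it together from the drawing: `[Ni:1]([Cl:5])(<-[P:6](C)(C)c1ccccc1)[CH2:4][CH2:3]c1cccc(Cl)c1/C=C/[C@H]1OC(C[C@H](O)C1)=O>>[NiH:1]<-1(<-[P:6](C)(c2ccccc2)C)([Cl:5])<-[CH2:4]=[CH:3]1c1c(/C=C/[C@H]2OC(C[C@@H](C2)O)=O)c(ccc1)Cl`. Start at the far end of the starting structure, at the lactone ring, where a ring oxygen is bonded to the ester carbonyl carbon and another ring carbon carries a hydroxyl group. From the ring carbon bonded to that ring oxygen, an alkene linker leads to a benzene ring. The benzene carbons on each side of that linker hold a chlorine atom and C3. C3 carries H3 and is bonded to C4, and C4 is bonded to Ni1, where our walk ends. What happens here is the loss of a beta hydrogen from a nickel alkyl to the metal. The ligands on Ni1 at the start include dimethylphenylphosphine and chloride. The origin of the geometries and energies is OrbMol v2, which is a neural network potential. By the drawing, Ni1-H3 forms, and C3-H3 breaks; C3 joins Ni1 as part of the bound alkene.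

Now for what the drawing leaves open. Does the metal already hold anything beyond its drawn bonds? It is not drawn, but at the start H3 and C3 are already held by Ni1, an agostic contact. How do the groups on Ni1 stand against each other? At the start C4 stands across Ni1 from P6, at the end the former H3 from Cl5; forms with the ligands rearranged were not computed.

Next comes the geometry along the path. How tight is that early contact? C3-H3 is 1.25 Å in the first minimum, and in the first minimum Ni1-C3 measures 2.09 Å. In the first minimum the angle C3-H3-Ni1 measures 94°. How far along is H3 on its way to the metal? At the transition state Ni1-H3 is 1.44 Å; it is 1.58 Å in the first minimum and 1.45 Å in the second minimum. The saddle-point length of C3-H3 is left out, as the method fixes it less well. What does the chain do meanwhile? C4-C3 runs from 1.46 Å in the first minimum to 1.39 Å in the transition structure and to 1.36 Å in the second minimum. And the other bonds to Ni1? Ni1-C4 is 1.89 Å in the first minimum and 2.00 Å in the transition state. Ni1-P6 comes to 2.17 Å at the transition state, against 2.24 Å in the first minimum and 2.13 Å in the second minimum. Ni1-Cl5 is 2.17 Å in the first minimum, 2.21 Å in the transition structure and 2.23 Å in the second minimum.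

Last, the energies. OrbMol v2 imitates ωB97M-V/def2-TZVPD, and a small network taught at this level on like steps corrected the electronic energies. Which spin state does the complex take? The complex was taken as a singlet throughout. The measure is gas-phase electronic energy, from the first minimum. The path passes over a saddle point 2.2 kcal/mol above the start. The path was followed from a single starting conformer. Where does the walk finish? The end lies at -0.6 kcal/mol against the start, which counts as level. What belongs beside these energies when you read them? One barrier of the step, forward or back, is near the method's error. Zero-point energy is left out of the electronic energies, and a hydrogen moves in this step.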